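`COC(=O)c1ccc(-[n:2]2[n:5][c:7](C)[o:6][c:9]2=O)cc1>>COC(=O)c1ccc([N-:2][N+:5]#[C:7]C)cc1.O=[C:9]=[O:6]`

`C[c:7]1[n:5][n:2](C(F)(F)F)[c:9](=O)[o:6]1>>C[C:7]#[N+:5][N-:2]C(F)(F)F.O=[C:9]=[O:6]`

Each of the two reactions drawn here, read from left to right, is a loss of carbon dioxide from a 1,3,4-oxadiazol-2(3H)-one to a nitrile imine.

The single change between the two structures is the group on N2: the 4-(methoxycarbonyl)phenyl member carries a benzene ring there, with its ester group para to N2, and the trifluoromethyl member carries a trifluoromethyl group, attached through its carbon. Each reactant is built on a five-membered ring with two adjacent nitrogen atoms. Around that ring, N2 is bonded to N5, N5 to C7, C7 to O6, O6 to C9, and C9 back to N2. C7 bears a methyl group, and C9 bears a carbonyl oxygen outside the ring. In both reactions two ring bonds break, C7-O6 and N2-C9, and no bond forms between atoms that are apart in the reactant. C9-O6 rises to a double bond, and C7-N5 is drawn as a triple bond in the product. The changed group sits directly on N2, an atom that loses a bond, and remains attached to it. Each reaction gives two products. C9, O6 and the carbonyl oxygen make up carbon dioxide. The chain of C7, N5 and N2 makes up the nitrile imine, with a formal positive charge on N5, a formal negative charge on N2, the methyl group at one end and the changed group at the other.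

No lower barrier is named where the two lie within 1.0 kcal/mol; all barriers here come from one level, B3LYP-D3(BJ)/def2-SVP, in the gas phase; the two barriers have the same kind of zero: the reactant at its lowest located minimum; no structure is optimised anew for the other kind of energy: geometries and harmonic frequencies are those of B3LYP-D3(BJ)/def2-SVP; 298.15 K and 1 atm, ideal gas, are the conditions of the free energies. The 4-(methoxycarbonyl)phenyl member's barrier stands at 53.5 kcal/mol and the trifluoromethyl member's at 50.2 kcal/mol in electronic energy; the gap is 3.3 kcal/mol, and the lower barrier is the trifluoromethyl member's. In free energy the barrier is 47.8 kcal/mol for the 4-(methoxycarbonyl)phenyl member and 45.4 kcal/mol for the trifluoromethyl member: the trifluoromethyl member has the lower barrier, by 2.4 kcal/mol. The change from electronic energy to free energy moves the 4-(methoxycarbonyl)phenyl member's barrier by -5.7 kcal/mol and the trifluoromethyl member's by -4.8 kcal/mol; taken as the trifluoromethyl member's barrier less the 4-(methoxycarbonyl)phenyl member's, the gap is -3.3 kcal/mol in electronic energy and -2.4 kcal/mol in free energy, a move of 0.9 kcal/mol. Among 86 counted pairs that 41 reactions of the class form, the same change of the kind of energy moves a barrier by 5.6 kcal/mol in the median and a pair's gap by 0.5 kcal/mol, sizes without sign; eight of ten gaps move by 1.2 kcal/mol or less; counted over the 29 pairs whose gap is called in electronic energy: the same order in free energy in 28, the other order in none, too close to call in 1; the count takes in this pair too. If a further pair of this class is in question, carry the gap over from electronic energy to free energy unchanged and allow 1.2 kcal/mol, which covers eight cases of ten; a barrier by itself moves by 5.6 kcal/mol in the median, at least twice as far as a gap (0.5 kcal/mol); how true the harmonic treatment is lies outside these numbers. With 0.9 kcal/mol, the move of this pair's gap lies within the allowance of 1.2 kcal/mol; and the order stands: the lower barrier is the trifluoromethyl member's in electronic energy and in free energy.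

How often such an estimate holds was counted on some computed cases of the class; for further cases it may hold less often.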